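Which groups sit on the reacting atoms of `F/[CH:8]=[CH:9]/[CH:3]=[CH2:4].c1coc(C[CH:6]=[O:7])c1>>F[C@@H:8]1[CH:9]=[CH:3][CH2:4][C@@H:6](Cc2ccco2)[O:7]1`? A fluorine stands on C8, at one end of a chain of four carbons, and C4 at the other end is a bare methylene. In the aldehyde, C6 carries the double-bonded O7 and a furylmethyl group.

Which bonds must change? Two bonds form, C4-C6 and C8-O7, and a six-membered ring closes. C3-C9 rises to a double bond, while C4-C3, C9-C8 and C6-O7 each drop to a single bond. As drawn, from left to right, this step is a hetero-Diels-Alder reaction of a diene with a heterodienophile.

What would the structures lead one to expect for the climb? The forecaster reasoned that an aldehyde with only an alkyl group would be a weak dienophile. It thought that the fluorine on C8 would raise the diene's ionization energy and do little to polarise it helpfully. C8 should also have to reach the less welcoming end of the carbonyl. The forecaster assumed that the lost conjugation of the diene would add to the cost.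

And what should the step deliver at its end? The forecaster reasoned that turning two pi bonds into two sigma bonds would be favourable. It thought that the new carbon-oxygen bond beside fluorine would gain a stabilising interaction with the carbon-fluorine bond. It expected the lost conjugation and a comparatively weak carbon-oxygen sigma bond to count against this. The forecaster judged that the favourable side would outweigh them.

How high is the barrier?

The setting, unless another is named: electronic energy, ωB97M-V/def2-TZVP//B3LYP-D3(BJ)/def2-SVP, the gas phase, with a barrier measured from the separated molecules. This step's numbers are for its exo transition state. The calculation finds a barrier of 20.7 kcal/mol at ωB97M-V/def2-TZVP//B3LYP-D3(BJ)/def2-SVP in the gas phase, in electronic energy, above the separated molecules. The blind forecast of 28.0 kcal/mol for the barrier in electronic energy above the separated molecules at ωB97M-V/def2-TZVP//B3LYP-D3(BJ)/def2-SVP in the gas phase lies 7.3 kcal/mol over the calculated value.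

What becomes of that number in other kinds of energy? The next rung of the ladder holds a barrier of 23.1 kcal/mol at ωB97M-V/def2-TZVP//B3LYP-D3(BJ)/def2-SVP in the gas phase, in electronic energy with zero-point energy, above the separated molecules. Beyond it stands a barrier of 22.0 kcal/mol at ωB97M-V/def2-TZVP//B3LYP-D3(BJ)/def2-SVP in the gas phase, in enthalpy, above the separated molecules. The saddle point then shows a barrier of 36.6 kcal/mol at ωB97M-V/def2-TZVP//B3LYP-D3(BJ)/def2-SVP in the gas phase, in free energy (harmonic, 1 atm), above the separated molecules.

The treatment of low modes after Grimme gives each vibration an entropy between that of a harmonic oscillator and that of a free rotor, the softer the vibration the closer to the rotor, and it leaves zero-point energy and enthalpy harmonic. This treatment yields a barrier of 37.3 kcal/mol at ωB97M-V/def2-TZVP//B3LYP-D3(BJ)/def2-SVP in the gas phase, in free energy (low modes after Grimme, 1 atm), above the separated molecules. The standard state is the remaining choice, with a barrier of 34.7 kcal/mol at ωB97M-V/def2-TZVP//B3LYP-D3(BJ)/def2-SVP in the gas phase, in free energy (harmonic, 1 M), above the separated molecules. Its counterpart is a barrier of 35.4 kcal/mol at ωB97M-V/def2-TZVP//B3LYP-D3(BJ)/def2-SVP in the gas phase, in free energy (low modes after Grimme, 1 M), above the separated molecules.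

Where does the step lead?

The path ends at a -36.1 kcal/mol reaction energy at ωB97M-V/def2-TZVP//B3LYP-D3(BJ)/def2-SVP in the gas phase, in electronic energy, between the minima at the two ends of the path. The geometry's own method gives a -32.5 kcal/mol reaction energy at B3LYP-D3(BJ)/def2-SVP in the gas phase, in electronic energy, between the minima at the two ends of the path. The free molecules show a -38.6 kcal/mol reaction energy at ωB97M-V/def2-TZVP//B3LYP-D3(BJ)/def2-SVP in the gas phase, in electronic energy, between the separate, relaxed molecules of the two sides. On the balance of the whole step, the blind forecast of -18.0 kcal/mol for the reaction energy in electronic energy between the separate, relaxed molecules of the two sides at ωB97M-V/def2-TZVP//B3LYP-D3(BJ)/def2-SVP in the gas phase lies 20.6 kcal/mol over the calculated value.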